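Which bonds change when this chain closes to a ring, and where on the path does that happen?

Start with what has to be made and broken in `CO[C:5](=[O:6])[N-:4][N+:7]#[C:9]C1OCCO1>>CO[c:5]1[o:6][c:9](C2OCCO2)[n:7][n:4]1`: C9-O6 forms, and no bond breaks.

The step drawn here, read from left to right, is a ring closure of an N-acyl nitrile imine to a 1,3,4-oxadiazole.

The ring closes through the carbonyl oxygen of the alkoxycarbonyl group on nitrogen, not through that group's alkoxy oxygen.

Take the left side slowly, atom by atom. A methyl group is bonded to an oxygen, and that oxygen is bonded to C5. C5 carries O6 through a double bond and is also bonded to N4, which bears the negative charge. N4 is bonded to N7, which bears the positive charge, and N7 is tied to C9 by a triple bond. C9 also bears a saturated ring. That ring has five atoms, two of them oxygen, and it stands unchanged on both sides of the arrow. On the right, C5, O6, C9, N7 and N4 stand in one ring, with the methoxy group on C5 and the saturated ring on C9. C9 and O6 are unbonded on the left, so they are the pair to keep in view. The drawing alone has given us all of this.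

Other bonds shift in this step too. The bond orders are of Wiberg's kind, in the IAO basis. In the ring as drawn, N4-C5 gains double-bond character, N7-C9 drops from a triple to a double bond, and C5-O6 drops to a single bond.

Two things are still open: where on the path the transition state lies, and what C9-O6 looks like there. For those we need the calculation. The level is B3LYP-D3(BJ)/def2-SVP in the gas phase, the energies are given in electronic energy and a barrier is counted from the minimum at the reactant end of the path, unless something else is named. The path runs in one stage.

Where does the transition state lie? The transition state lies at 30% of the stretch of the path in which the bonds change. Look at C9 and O6 at that spot: 30% of the way along the stretch of the path in which the bonds change, the electronic energy at B3LYP-D3(BJ)/def2-SVP in the gas phase lies 9.7 kcal/mol above the minimum at the reactant end of the path; C9-O6 measures 2.23 Å (bond order 0.23). How far along its own way has the forming bond come? Early or late is judged here by the bond order: the forming bond has come 20% of its way at the transition state (early under 40%, late over 60%), which makes it early; the place on the way, in per cent of the stretch, is a second measure. How high is the barrier? The climb comes out as a 9.7 kcal/mol barrier in electronic energy above the minimum at the reactant end of the path at B3LYP-D3(BJ)/def2-SVP in the gas phase. Beside it stands a 6.9 kcal/mol barrier in electronic energy above the minimum at the reactant end of the path at ωB97M-V/def2-TZVP//B3LYP-D3(BJ)/def2-SVP in the gas phase. At which point of the stretch does C9-O6 reach half of its change? C9-O6 reaches half of its change at 60% of the stretch of the path in which the bonds change. Go on to C9 and O6 once more: 77% of the way along the stretch of the path in which the bonds change, the electronic energy at B3LYP-D3(BJ)/def2-SVP in the gas phase lies 4.2 kcal/mol below the minimum at the reactant end of the path; C9-O6 measures 1.70 Å (bond order 0.75). At 77% of that stretch the path is not yet at its end: the energy there lies 19.2 kcal/mol above the minimum at the product end of the path. The calculation gives a reaction energy of -23.4 kcal/mol in electronic energy between the minima at the two ends of the path at B3LYP-D3(BJ)/def2-SVP in the gas phase. B3LYP-D3(BJ)/def2-SVP puts this step's reaction energy too high: on the same geometries ωB97M-V/def2-TZVP gives -33.1 kcal/mol.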